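I start with the drawing. `N(C[CH2:3][C:8]([N:7]1[CH2:6][CH2:4][CH:2]([CH2:5][CH2:1]1)[O:9]CC(=O)O)=O)C(=O)c1ccc(cc1)N/C(N)=N/[H]` I walk it from the guanidine end. The guanidine group hangs on a benzene ring through a nitrogen. At the far ring position sits a carbonyl, and that carbonyl carries an amide nitrogen. From this nitrogen a short chain of methylene groups runs out, and its last carbon, C3, bonds to the carbonyl carbon C8. C8 bonds to N7, and there I enter a six-membered ring. I follow it round: N7, C1, C5, C2, C4, C6, and back to N7. C2 carries O9, and O9 leads on to an acetic acid tail. The moving part is the ring itself, C1-C5-C2-C4-C6-N7. The step is a piperidine ring moving out of its chair. In the chair, O9 on C2 is equatorial. The neural network potential OrbMol v2 yielded both energies and geometries. I set the blind forecast down before I look at any result.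

The forecaster saw a six-membered saturated ring whose nitrogen N7 was acylated by C8, and reasoned that amide resonance held N7 nearly planar and flattened the chair at that end. That flattening, together with softer torsions around N7 than around a saturated carbon, put the barrier a little below that of the parent carbocycle. The main cost, the forecaster judged, lay in eclipsing along the C1-C5, C5-C2, C2-C4 and C4-C6 bonds, the stiff part of the ring. O9 on C2 had little steric demand and was pictured as roughly isoclinal or pseudo-equatorial in the twist-boat, adding only a small penalty, and any shift of its carbon-oxygen bond against the amide dipole looked minor. The amide was thought to keep its conjugation throughout, and the strain between C3 and the ring carbons beside N7 to change only modestly. The arene with its guanidine and the acid tail were treated as spectators, with no hydrogen bond assumed to change along the path. The twist-boat was placed above the chair, its energy slightly lowered by the planar nitrogen.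

Now I turn to the calculation. The two minima are a chair and a twist-boat. I follow the ring atoms first. The total pucker of the ring is 0.56 Å in the chair, 0.60 Å at the transition state and 0.76 Å in the twist-boat. I look at the amide end next. The sum of the three bond angles at N7 goes from about 360° in the chair to 360° in the transition structure and to about 360° in the twist-boat. The departure from flat about C8-N7 is about 0° at the saddle. Now the energies. Gas-phase electronic energy is meant, measured from the starting minimum. I read off a 7.0 kcal/mol barrier. The path was traced from a single initial conformer. I hold the forecast against that number. The guess for the barrier, 9.8 kcal/mol, turned out 2.8 kcal/mol too high. Then I take the end point. The step ends 4.3 kcal/mol above its start. The guess of 4.6 kcal/mol for end minus start ended up 0.3 kcal/mol too high. I also get 2.7 kcal/mol for the reverse step. The potential aims to copy ωB97M-V/def2-TZVPD. I note one limit on all of this. Other ways out of this chair, and the other chair, were not computed.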